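The forecaster could see the two drawn structures, the list of bonds that change, and the method and medium that were to be used; no computed energy, length or bond order was in view. The reactant `C=[C:5]1C[CH:4]=[N:8][C:2]1=O` is a five-membered ring. In it the carbonyl carbon C2 is bonded both to the nitrogen N8 and to the ring carbon C5, and C5 carries an exocyclic methylene group. A ring methylene group links C5 to C4, and C4 is the carbon of the imine double bond to N8. The product `C=[C:5]1C[CH:4]1[N:8]=[C:2]=O` is a three-membered carbon ring that keeps the exocyclic methylene group on C5 and bears an isocyanate group on C4. Reading one structure against the other, C2-C5 breaks and C5-C4 forms, so C5 is handed from C2 to C4. Along with this, C4-N8 drops to a single bond and C2-N8 rises to a double bond. The four reacting atoms C5, C2, N8 and C4 make up a ring of four atoms at the transition state.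

The forecaster mistakenly reasoned that C5 would become allylic with its methylene group as its old bond stretched, and that this should stabilise the carbon being released; C5 is itself part of the exocyclic double bond, and so is vinylic, not allylic. It reasoned further that the departing unit would be stabilised as an isocyanate. On that reasoning, both features were expected to bring the barrier down from what a thermal shift of this kind would otherwise demand. The forecaster thought that the step would still have to break an ordinary carbon-carbon single bond and close a small ring, and it expected scant orbital help for doing both at once. On the geometry, the forecaster pictured C5 as shared between C2 and C4, since C5 would have to travel round the small ring. The new bond was expected to be still long at the saddle point, and the old bond was expected to be stretched already beyond its normal length. The two distances should then be alike, so the forecaster expected a transition state in the middle of the path.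

The geometry comes before the energy. As to the course of the computed path, the path has a single stage. For the bond that closes the three-membered ring, the optimised saddle point has C5-C4 at 1.72 Å at the transition state, and the same contact stands as C5-C4 at 1.47 Å at the product end of the path. On this distance, the blind forecast of 2.15 Å for C5-C4 at the transition state came out 0.43 Å too long. The bond to the carbonyl carbon starts as C2-C5 at 1.51 Å at the reactant end of the path and is found as C2-C5 at 1.87 Å at the transition state. The forecast of 2.20 Å for C2-C5 came out 0.33 Å too long.

How far the bonding has changed is a question for bond orders, and by bond order is meant the Wiberg bond order in the IAO basis, by charge the IAO charge, at B3LYP-D3(BJ)/def2-SVP. The saddle point carries a C5-C4 bond order of 0.55 at the transition state and a C2-C5 bond order of 0.48. The two bonds to nitrogen appear there with a C2-N8 bond order of 1.44 and a C4-N8 bond order of 1.17. Expressed as progress, the two forming and breaking bonds have made 54% of their change in bond order on average, and the calculation assigns a synchronicity of 0.96 at the transition state. Regarding the place of the saddle point on the path, the blind forecast that the transition state would be central holds: the saddle point is central.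

The energies remain. A convention applies to them: unless something else is named, an energy here is an electronic energy at ωB97M-V/def2-TZVP on geometries from B3LYP-D3(BJ)/def2-SVP in the gas phase, and a barrier is counted from the minimum at the reactant end of the path. Between the two minima the calculation finds a 26.2 kcal/mol reaction energy in electronic energy between the minima at the two ends of the path at ωB97M-V/def2-TZVP//B3LYP-D3(BJ)/def2-SVP in the gas phase. Three functionals were applied to the height of the saddle point: on the geometries optimised at B3LYP-D3(BJ)/def2-SVP, the saddle point's and those of the minima on both sides, the barrier in electronic energy above the minimum at the reactant end of the path in the gas phase comes to 79.8 kcal/mol at B3LYP-D3(BJ)/def2-SVP, 78.1 kcal/mol at M06-2X/def2-TZVP and 80.5 kcal/mol at ωB97M-V/def2-TZVP. For that height, the blind forecast of 42.0 kcal/mol for the barrier in electronic energy above the minimum at the reactant end of the path at ωB97M-V/def2-TZVP//B3LYP-D3(BJ)/def2-SVP in the gas phase came out 38.5 kcal/mol too low.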